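When `CC(=O)[N-:6][N+:9](C)=[CH2:3]` adds across the triple bond of `Fc1ccccc1[C:7]#[CH:5]`, which of the two possible orientations has the lower barrier, and how do the two transition states differ?

Both paths start from these two molecules, and each makes two new bonds. As drawn, N6 bears a formal negative charge and the acetyl group, while N9 bears a formal positive charge and a methyl group and is double-bonded to the methylene carbon C3. On the alkyne, C7 carries the fluorophenyl ring, with the fluorine on the ring atom next to the one bound to C7, and C5 carries a hydrogen. In both paths, C3 and N6 become bound to the two alkyne carbons. C3-N9 drops to a single bond, and C5-C7 drops to a double bond. Each product is a five-membered ring holding both nitrogens and three carbons.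

The paths part over which alkyne carbon goes to which end of the other molecule. The path named substituted carbon at nitrogen is `CC(=O)[N-:6][N+:9](C)=[CH2:3].Fc1ccccc1[C:7]#[CH:5]>>CC(=O)[N:6]1[N:9](C)[CH2:3][CH:5]=[C:7]1c1ccccc1F`: C3-C5 forms, N6-C7 forms, and the fluorophenyl ring ends on the carbon bound to N6, in `CC(=O)N1C(c2ccccc2F)=CCN1C`. The path named substituted carbon at carbon is `CC(=O)[N-:6][N+:9](C)=[CH2:3].Fc1ccccc1[C:7]#[CH:5]>>CC(=O)[N:6]1[N:9](C)[CH2:3][C:7](c2ccccc2F)=[CH:5]1`: C3-C7 forms, N6-C5 forms, and the fluorophenyl ring ends on the carbon bound to C3, in `CC(=O)N1C=C(c2ccccc2F)CN1C`. Three things are open. How far has each new bond come at each transition state? How high is each barrier, and how far apart do the two lie? And what differs between the two transition states?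

Start with the new bonds. Charges are IAO charges and bond orders are Wiberg bond orders in the IAO basis, at B3LYP-D3(BJ)/def2-SVP. Take the substituted carbon at nitrogen path: C3-C5 has covered 39% of the way to its product bond order at the transition state of the substituted carbon at nitrogen path, and N6-C7 has covered 12% of the way to its product bond order. Now the substituted carbon at carbon path: C3-C7 has covered 30% of the way to its product bond order at the transition state of the substituted carbon at carbon path, and N6-C5 has covered 24% of the way to its product bond order.

Next come the heights of the two saddle points. Unless something else is named, barriers are counted from the separated molecules and given in electronic energy, in the gas phase, at ωB97M-V/def2-TZVP//B3LYP-D3(BJ)/def2-SVP. For these two structures, the barrier in electronic energy above the separated molecules at ωB97M-V/def2-TZVP//B3LYP-D3(BJ)/def2-SVP in the gas phase on the substituted carbon at carbon path, 9.4 kcal/mol, and that on the substituted carbon at nitrogen path, 8.6 kcal/mol, are about the same. Set against each other, the barrier in electronic energy above the separated molecules at ωB97M-V/def2-TZVP//B3LYP-D3(BJ)/def2-SVP in the gas phase of the substituted carbon at nitrogen path and that of the substituted carbon at carbon path lie 0.8 kcal/mol apart, which counts as about the same. For the verdict, the substituted carbon at nitrogen path and the substituted carbon at carbon path lie too close to name a winner.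

What differs between the transition states? Where do they stand along their paths? The transition state is early in both paths. Does one new bond stand further along than its partner? C3-C5 is further along than N6-C7 at the transition state of the substituted carbon at nitrogen path.

Then the charges on the reacting atoms, path beside path. What does the methylene carbon carry? The charge on C3 at the transition state of the substituted carbon at carbon path, -0.16 e, and that at the transition state of the substituted carbon at nitrogen path, -0.17 e, are about the same. What of the nitrogen with the acetyl group? The charge on N6 at the transition state of the substituted carbon at carbon path, -0.31 e, is more positive than that at the transition state of the substituted carbon at nitrogen path, -0.35 e. The alkyne carbons come next. Across the alkyne, one optimised structure has C7 with a charge of -0.08 e at the transition state of the substituted carbon at carbon path and C5 with a charge of -0.18 e. The other has C7 with a charge of -0.01 e at the transition state of the substituted carbon at nitrogen path and C5 with a charge of -0.22 e.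

What of the two products? The reaction energy in electronic energy between the separate, relaxed molecules of the two sides at ωB97M-V/def2-TZVP//B3LYP-D3(BJ)/def2-SVP in the gas phase on the substituted carbon at carbon path, -65.1 kcal/mol, is lower than that on the substituted carbon at nitrogen path, -62.4 kcal/mol. How far do the two barriers hang on the method? The barrier in electronic energy above the separated molecules at B3LYP-D3(BJ)/def2-SVP in the gas phase on the substituted carbon at carbon path, 5.5 kcal/mol, is higher than that on the substituted carbon at nitrogen path, 1.8 kcal/mol.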